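`N#Cc1cccc([N:3]=[N+:7]=[N-:5])c1.C/[CH:8]=[CH:6]\C=O`

Question: in a series of six azides with different aryl groups on N3, all adding to one aldehyde partner, how high is the barrier, and which other quantity changes from member to member along with it?

The ring in which the bonds change has five atoms, N3, N7 and N5 of the azide chain and C8 and C6 of the carbon-carbon double bond, and the 3-cyanophenyl member shows it as drawn: `N#Cc1cccc([N:3]=[N+:7]=[N-:5])c1.C/[CH:8]=[CH:6]\C=O>>C[C@@H:8]1[N:3](c2cccc(C#N)c2)[N:7]=[N:5][C@@H:6]1C=O`. In every member the same two bonds form, N3-C8 and N5-C6, and the ring closes. C8-C6 drops to a single bond, and N3-N7 drops to a single bond as well. C8 carries the methyl group and C6 carries the aldehyde group.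

The partner `C/C=C\C=O` is the same in all six. What differs is the aryl ring bonded directly to N3, and the groups on that ring. Three members bear chlorine, two bear a cyano group and one bears fluorine. The structures `[N-:5]=[N+:7]=[N:3]c1ccccc1Cl` and `[N-:5]=[N+:7]=[N:3]c1c(F)c(F)c(F)c(F)c1F` have a halogen on a ring carbon next to the carbon bonded to N3, and the pentafluorophenyl ring has fluorine on all five free ring positions. In the 3-cyanophenyl and 3-chlorophenyl members, the group stands on a ring carbon two bonds from the carbon bonded to N3. In the 4-cyanophenyl and 4-chlorophenyl members, it stands on the ring carbon opposite that carbon.

How high is the climb to the transition state for these six rings? For all that comes now, the level is ωB97M-V/def2-TZVP//B3LYP-D3(BJ)/def2-SVP in the gas phase, the energies are given in electronic energy and a barrier is counted from the separated molecules, unless something else is named. In rising order of the barrier in electronic energy above the separated molecules at ωB97M-V/def2-TZVP//B3LYP-D3(BJ)/def2-SVP in the gas phase: the 2-chlorophenyl member, 13.8 kcal/mol, and the pentafluorophenyl member, 14.6 kcal/mol, about the same; the 3-cyanophenyl member, 16.5 kcal/mol, and the 4-chlorophenyl member, 16.5 kcal/mol, and the 3-chlorophenyl member, 16.6 kcal/mol, and the 4-cyanophenyl member, 16.8 kcal/mol, about the same. The spread across the six comes to a range of 3.0 kcal/mol between the lowest and the highest value of the barrier in electronic energy above the separated molecules at ωB97M-V/def2-TZVP//B3LYP-D3(BJ)/def2-SVP in the gas phase in the series. The energies of the geometry calculation itself give a range of 2.1 kcal/mol between the lowest and the highest value of the barrier in electronic energy above the separated molecules at B3LYP-D3(BJ)/def2-SVP in the gas phase in the series.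

Does the reaction energy change along with the barrier? In rising order of the reaction energy in electronic energy between the separate, relaxed molecules of the two sides at ωB97M-V/def2-TZVP//B3LYP-D3(BJ)/def2-SVP in the gas phase: the 2-chlorophenyl member, -30.5 kcal/mol; the pentafluorophenyl member, -28.9 kcal/mol, and the 4-cyanophenyl member, -28.4 kcal/mol, and the 3-cyanophenyl member, -28.3 kcal/mol, and the 3-chlorophenyl member, -28.1 kcal/mol, and the 4-chlorophenyl member, -27.9 kcal/mol, about the same.

How far have the two new bonds come at the saddle point? Here by bond order is meant the Wiberg bond order in the IAO basis, by charge the IAO charge, at B3LYP-D3(BJ)/def2-SVP. For the position on the path, the transition state is early in all six members. The two rings with a halogen next to the carbon bonded to N3 come next. N3-C8 stands at 41% of its change in bond order at the transition state of the 2-chlorophenyl member, and N5-C6 stands at 35% of its change in bond order. N3-C8 stands at 38% of its change in bond order at the transition state of the pentafluorophenyl member, and N5-C6 stands at 35% of its change in bond order. In that structure, N3-C8 and N5-C6 are about equally far along at the transition state of the pentafluorophenyl member. For a ring with its cyano group opposite the carbon bonded to N3, N3-C8 stands at 38% of its change in bond order at the transition state of the 4-cyanophenyl member, and N5-C6 stands at 35% of its change in bond order. N3-C8 and N5-C6 are about equally far along at the transition state of the 4-cyanophenyl member. The chlorine on the opposite carbon gives the next case: at the transition state of the 4-chlorophenyl member, N3-C8 and N5-C6 are about equally far along. The two rings with the group two bonds away remain: N3-C8 and N5-C6 are about equally far along at the transition state of the 3-cyanophenyl member, and at the transition state of the 3-chlorophenyl member, N3-C8 and N5-C6 are about equally far along.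

One quantity is still open: where does the charge sit on the four atoms of the new bonds? Start with N3 and C8, the atoms of the bond at the aryl end of the ring. The calculation places a charge of -0.18 e on N3 at the transition state of the 2-chlorophenyl member, next to a charge of -0.04 e on C8. The pentafluorophenyl member carries a charge of -0.17 e on N3 at the transition state of the pentafluorophenyl member, next to a charge of -0.03 e on C8. The 4-cyanophenyl member carries a charge of -0.17 e on N3 at the transition state of the 4-cyanophenyl member, next to a charge of -0.03 e on C8. Then come N5 and C6, the atoms of the bond at the aldehyde end. The 2-chlorophenyl member has a charge of -0.13 e on N5 at the transition state of the 2-chlorophenyl member, next to a charge of -0.22 e on C6. The pentafluorophenyl member has a charge of -0.12 e on N5 at the transition state of the pentafluorophenyl member, next to a charge of -0.22 e on C6.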